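In `COC/[CH:9]=[CH:1]/[CH2:4][O:5][CH:6]=[CH2:3]` an ether oxygen, O5, joins a vinyl group, C6 and C3, to an allylic methylene, C4. C4 is bonded to C1, and C1 is doubly bonded to C9 with trans geometry. C9 carries a methoxymethyl group, while C3 is an unsubstituted methylene end. To reach `COC[C@@H:9]([CH2:3][CH:6]=[O:5])[CH:1]=[CH2:4]`, C3-C9 forms and O5-C4 breaks. C6-O5 rises to a double bond, and so does C4-C1, whereas C3-C6 drops to a single bond, as does C1-C9. The six reacting atoms form a ring at the transition state, in a chair shape, and C9 becomes the stereocentre of the aldehyde.

The forecaster reasoned that the methoxymethyl group on C9 would cost little in the chair. It reasoned that neither C6 nor C3 carries an accelerating substituent, so the barrier should lie in the ordinary range for a simply substituted allyl vinyl ether. The forecaster expected the substitution at the terminus to bring the barrier somewhat below that of the bare parent. It also assumed that the lowest reactant conformer would be an extended form that must fold. For the reaction energy, the forecaster argued that a new carbonyl group and a carbon-carbon single bond in exchange for the ether bond should release energy. It thought that the swap of a disubstituted alkene for a monosubstituted one would offset the gain slightly.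

For the energies that come next, the level is ωB97M-V/def2-TZVP//B3LYP-D3(BJ)/def2-SVP in the gas phase and the energies are given in electronic energy, unless something else is named; a barrier is counted from the reactant at its lowest located minimum. The saddle point stands as a 33.6 kcal/mol barrier in electronic energy above the reactant at its lowest located minimum at ωB97M-V/def2-TZVP//B3LYP-D3(BJ)/def2-SVP in the gas phase. The blind forecast of 29.0 kcal/mol for the barrier in electronic energy above the reactant at its lowest located minimum at ωB97M-V/def2-TZVP//B3LYP-D3(BJ)/def2-SVP in the gas phase came out 4.6 kcal/mol too low. Across the whole step the calculation finds a reaction energy in electronic energy between the separate, relaxed molecules of the two sides at ωB97M-V/def2-TZVP//B3LYP-D3(BJ)/def2-SVP in the gas phase that comes to -17.3 kcal/mol. On this second quantity, the blind forecast of -20.0 kcal/mol for the reaction energy in electronic energy between the separate, relaxed molecules of the two sides at ωB97M-V/def2-TZVP//B3LYP-D3(BJ)/def2-SVP in the gas phase came out 2.7 kcal/mol too low.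

The same saddle point can be quoted in other kinds of energy. With vibrational zero-point terms, going from electronic energy to electronic energy with zero-point energy at B3LYP-D3(BJ)/def2-SVP in the gas phase lowers the barrier, counted from the reactant at its lowest located minimum, by 1.2 kcal/mol. For the thermal step, going from electronic energy to enthalpy at B3LYP-D3(BJ)/def2-SVP in the gas phase lowers the barrier, counted from the reactant at its lowest located minimum, by 1.7 kcal/mol. The free energy of activation is the free-energy difference between the transition state and the reactant, with thermal and entropic terms added to the electronic energy. Here the computed value is a 33.6 kcal/mol barrier in free energy (harmonic, 1 atm) above the reactant at its lowest located minimum at ωB97M-V/def2-TZVP//B3LYP-D3(BJ)/def2-SVP in the gas phase. When the low modes are treated separately, going from electronic energy to free energy (low modes after Grimme, 1 atm) at B3LYP-D3(BJ)/def2-SVP in the gas phase moves the barrier, counted from the reactant at its lowest located minimum, by 0.5 kcal/mol, which counts as about the same. At the other standard state the result is a 33.1 kcal/mol barrier in free energy (low modes after Grimme, 1 M) above the reactant at its lowest located minimum at ωB97M-V/def2-TZVP//B3LYP-D3(BJ)/def2-SVP in the gas phase.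

The level of theory is the remaining choice: keeping the structures of the saddle point and of the minima on both sides as B3LYP-D3(BJ)/def2-SVP gave them, the barrier in electronic energy above the reactant at its lowest located minimum in the gas phase is 28.6 kcal/mol at B3LYP-D3(BJ)/def2-SVP, 33.9 kcal/mol at M06-2X/6-31G(d), 34.6 kcal/mol at M06-2X/def2-TZVP, 35.3 kcal/mol at ωB97X-D/def2-SVP and 33.6 kcal/mol at ωB97M-V/def2-TZVP. Against the level of the geometry, going from B3LYP-D3(BJ)/def2-SVP to M06-2X/6-31G(d)//B3LYP-D3(BJ)/def2-SVP, in electronic energy in the gas phase, raises the barrier, counted from the reactant at its lowest located minimum, by 5.3 kcal/mol. With the triple-zeta basis, going from B3LYP-D3(BJ)/def2-SVP to M06-2X/def2-TZVP//B3LYP-D3(BJ)/def2-SVP, in electronic energy in the gas phase, raises the barrier, counted from the reactant at its lowest located minimum, by 6.0 kcal/mol. Finally, going from B3LYP-D3(BJ)/def2-SVP to ωB97X-D/def2-SVP//B3LYP-D3(BJ)/def2-SVP, in electronic energy in the gas phase, raises the barrier, counted from the reactant at its lowest located minimum, by 6.7 kcal/mol.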